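`O=[C:6]=[CH:3]Br.Fc1ccc([CH:4]=[O:1])cc1`

In the structures as drawn, the reacting carbon C3 of bromoketene, `O=[C:6]=[CH:3]Br`, carries a bromine atom and one hydrogen atom and is joined by a double bond to C6. C6 is the central carbon of the cumulated unit: it carries no hydrogen, and its second double bond goes to an oxygen atom that bears no label. The partner is para-fluorobenzaldehyde, `Fc1ccc([CH:4]=[O:1])cc1`. Its formyl carbon C4 carries one hydrogen atom and the aromatic ring, and it is joined by a double bond to O1. The fluorine atom stands on the ring carbon opposite the one bonded to C4. Neither this fluorine atom nor any atom of the aromatic ring bears a label, and no bond of that ring changes.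

Two bonds form between the molecules: C3-C4 joins the bromine-bearing carbon to the formyl carbon, and C6-O1 joins the central carbon of bromoketene to the aldehyde oxygen. C3-C6 drops to a single bond, and C4-O1 drops to a single bond.

The product is `O=[C:6]1[C@H:3](Br)[C@@H:4](c2ccc(F)cc2)[O:1]1`. It contains a four-membered ring. The atoms of this ring run in the order C6, C3, C4, O1, and the ring is a cyclic ester, with C6 as its carbonyl carbon and O1 as its ring oxygen. The unlabelled oxygen atom stays on C6 as the carbonyl oxygen. The bromine atom and its hydrogen neighbour stay on C3, and the para-fluorophenyl group and its hydrogen neighbour stay on C4. The bromine atom and the para-fluorophenyl group therefore stand on adjacent ring carbons. Each of C3 and C4 carries four different groups in the product, and the drawing gives each a defined configuration.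

As drawn, this reaction is a [2+2] cycloaddition of a ketene with a carbonyl compound to a beta-lactone; a card of that class is counted over 40 such reactions that we have computed ourselves, each with a path that joins its two ends; all of them pair a monosubstituted ketene with an aromatic aldehyde. At ωB97M-V/def2-TZVP//B3LYP-D3(BJ)/def2-SVP in the gas phase, all energies are electronic; a barrier counts from the separated molecules. Eight of ten barriers of the card lie between 12.4 kcal/mol and 24.0 kcal/mol; the median is 19.0 kcal/mol. As an estimate for a member left out, the median of the others has a mean absolute error of 3.7 kcal/mol; for 30% of the members it lies within two kcal/mol. For this reaction the estimate, the median of the other members, is 19.1 kcal/mol. Computed for this reaction itself, the barrier is 17.0 kcal/mol. Against the card's middle eight tenths this barrier lies inside the span. The estimate missed by 2.1 kcal/mol, too high; that is smaller than the card's mean error of 3.7 kcal/mol. At the saddle point, for C3-C4 eight of ten of the card's reactions have 2.45 Å to 2.60 Å, the card estimates 2.55 Å, and the calculation gives 2.54 Å; for C6-O1 eight of ten of the card's reactions have 1.62 Å to 1.78 Å, the card estimates 1.70 Å, and the calculation gives 1.60 Å. The saddle point is central, judged by how far the bond changes have come.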